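`N#C[C:1]1=[CH:3][CH2:7][S:9][CH:8]=[CH:2]1`

Student: When this sulfur ring opens, which bond goes, and what happens along the path from one end to the other?

Tutor: Let us start with the bonds. S9-C7 is the one bond that has to break, and no new bond between separate atoms has to form. Here is the step as drawn, with labels on the reacting atoms: `N#C[C:1]1=[CH:3][CH2:7][S:9][CH:8]=[CH:2]1>>N#C/[C:1]([CH:3]=[CH2:7])=[CH:2]/[CH:8]=[S:9]`.

Read the left side slowly. It is a six-membered ring that holds one sulfur atom. Going round it, C1 carries the cyano group and is double-bonded to C3. C3 is joined to C7, the saturated carbon, and C7 is joined to S9. S9 is joined to C8, C8 is double-bonded to C2, and C2 closes the ring back to C1.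

Now read the right side. The chain runs from C7 through C3, C1, C2 and C8 to S9, and the cyano group stays on C1. Compare the two sides bond by bond. S9-C8 rises to a double bond. C7-C3 rises to a double bond, and so does C1-C2. C3-C1 drops to a single bond, and C2-C8 drops to a single bond.

As drawn, from left to right, this step is a six-electron ring opening of a 2H-thiopyran, in which the bond from sulfur to the saturated ring carbon breaks, to an open-chain thiocarbonyl compound with a cis middle double bond.

To talk about energies we need a convention, and here it is: the setting, unless another is named: electronic energy, B3LYP-D3(BJ)/def2-SVP, the gas phase, with a barrier measured from the minimum at the reactant end of the path. To talk about how far a bond has changed we need another: the bond orders are of Wiberg's kind, in the IAO basis and the charges are IAO charges.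

Now we walk the path. Keep your eye on S9 and C7. How far apart do they stand near the start of the stretch in which the bonds change? At 3% of the stretch of the path in which the bonds change, the electronic energy at B3LYP-D3(BJ)/def2-SVP in the gas phase is 5.9 kcal/mol above the minimum at the reactant end of the path, with S9-C7 at 1.99 Å (bond order 0.93).

Stay with the same bond, S9-C7. Where on the stretch does it reach the midpoint of its change? S9-C7 has made half of its change by 48% of the stretch of the path in which the bonds change.

Look at S9-C7 again, at the middle of the stretch. What are its length and its order there? At 49% of the stretch of the path in which the bonds change, the electronic energy at B3LYP-D3(BJ)/def2-SVP in the gas phase is 23.8 kcal/mol above the minimum at the reactant end of the path, with S9-C7 at 2.45 Å (bond order 0.52).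

Now the top of the path. Where does the transition state lie? The transition state lies at 70% of the stretch of the path in which the bonds change.

How high is that transition state? The climb comes out as a 25.3 kcal/mol barrier in electronic energy above the minimum at the reactant end of the path at B3LYP-D3(BJ)/def2-SVP in the gas phase. Beside it stands a 33.3 kcal/mol barrier in electronic energy above the minimum at the reactant end of the path at ωB97M-V/def2-TZVP//B3LYP-D3(BJ)/def2-SVP in the gas phase.

Is this transition state early or late, going by the breaking bond? Early or late is judged here by the bond order: the breaking bond has come 78% of its way at the transition state (early under 40%, late over 60%), which makes it late; the place on the way, in per cent of the stretch, is a second measure. The path has a single stage.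

Look at S9 and C7 again. How far apart do they stand near the close of the stretch? At 99% of the stretch of the path in which the bonds change, the electronic energy at B3LYP-D3(BJ)/def2-SVP in the gas phase is 24.5 kcal/mol above the minimum at the reactant end of the path, with S9-C7 at 2.92 Å (bond order 0.13). For the step as a whole, the calculation gives a 23.1 kcal/mol reaction energy in electronic energy between the minima at the two ends of the path at B3LYP-D3(BJ)/def2-SVP in the gas phase.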